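Drawn as `CN(C)C(=O)c1cccc(-[c:2]2[n:9][s:4][c:1](=O)[o:5]2)c1>>CN(C)C(=O)c1cccc([C:2]#[N+:9][S-:4])c1.O=[C:1]=[O:5]`, the reactant is a benzene ring with two groups in meta relation: a dimethylamide group and a heterocycle attached through its carbon C2. As drawn, from left to right, this step is a loss of carbon dioxide from a 1,3,4-oxathiazol-2-one to a nitrile sulfide. C2 is the reacting atom that carries the substituent: besides N9 and O5 of the heterocycle, its third neighbour is a carbon of the benzene ring. That ring carbon is flanked by two ring carbons bearing hydrogen, and one of these is joined in turn to the ring carbon bearing the dimethylamide group. The carbonyl carbon of that group is attached directly to the benzene ring, and its nitrogen bears two methyl groups. C1 carries an unlabelled exocyclic carbonyl oxygen in addition to its ring neighbours S4 and O5. N9, S4 and O5 bear no substituent: each has its two ring neighbours and nothing else. The heterocycle is a five-membered ring, and the benzene ring is six-membered. Going round the heterocycle from C2, the atoms run N9, S4, C1, O5 and back to C2.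

Two bonds break: C2-O5 and S4-C1. They share no atom, so their loss divides the heterocycle into two fragments. One fragment consists of C1, O5 and the exocyclic oxygen; this is carbon dioxide, in which C1 is doubly bonded to each oxygen, O5 included. The other fragment is the chain of C2, N9 and S4, which stays on the benzene ring through C2. In this product C2 and N9 are drawn with a triple bond, N9 bears a formal positive charge and S4 a formal negative charge, and the connection between N9 and S4 remains. No new connection between atoms arises in this step: every link in the two products is already present in the reactant. The benzene ring and the dimethylamide group appear unchanged on the product side, and the carbonyl group of the amide is a separate group from the one at C1. One molecule thus gives two. What share of the change in the two breaking bonds has been made at the saddle point?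

At B3LYP-D3(BJ)/def2-SVP in the gas phase: electronic energies, counted from the minimum at the reactant end of the path; a bond's progress is the share made of its change in Wiberg bond order between the path's two ends. 33.4 kcal/mol is the barrier, +8.0 kcal/mol the reaction energy. At the saddle point C2-O5 measures 2.06 Å (bond order 0.27) and S4-C1 measures 2.17 Å (bond order 0.55). 61%: so far, on the mean, the two breaking bonds have come at the saddle point; over 144 steps of the class, computed alike, the median is 62%, and the middle eight tenths run from 61% to 62%: this step lies at the lower edge of that span, within a point of its end. Halved at the median of their reaction energies, +8.4 kcal/mol, these steps show a median of 62% at the saddle points of the less uphill half and of 62% in the other half: within a point of each other: in this class the two halves do not part; this step is of the less uphill half. Beside two other classes computed alike, from the most downhill on, each with its median reaction energy and the median of how far the bonds have come at its saddle points: a 1,3-dipolar cycloaddition of a nitrone to an alkyne, 228 steps: -43.2 kcal/mol, 31%; a 1,3-dipolar cycloaddition of a diazo compound to an alkene, 674 steps: -23.3 kcal/mol, 34%; this step's class, 144 steps: +8.4 kcal/mol, 62%. Of every 100 steps of this step's class 100 have the bond in C2-O5's place further along at the saddle point, 0 the one in S4-C1's place, and in 0 the two are level or no call can be made; in this step C2-O5 is the further along. On a next step of this step's class allow for one point to either side of the class's median: eight of ten or more of its steps lie within that. With the geometries unchanged, a better level, ωB97M-V/def2-TZVP, gives this step a barrier of 40.6 kcal/mol and a reaction energy of +17.3 kcal/mol. At ωB97M-V/def2-TZVP the median reaction energy for this step's class would be about +17 kcal/mol in place of +8.4 kcal/mol. At ωB97M-V/def2-TZVP the median reaction energy for the 1,3-dipolar cycloaddition of a diazo compound to an alkene would be about -31 kcal/mol in place of -23.3 kcal/mol.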